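Two structures stand at the start of both paths: `C[C:8]#[N+:6][S-:4]` and `C/[CH:7]=[N:9]/c1ccc(Cl)cc1`. In the one, C8 carries a methyl group and is triply bonded to N6, and N6 is joined to S4; the drawing puts a positive formal charge on N6 and a negative one on S4. In the other, C7 carries a methyl group and a hydrogen and is double-bonded to N9, and N9 carries the para-chlorophenyl ring. The chain of three atoms has two ends, C8 and S4, and the double bond has two ends, C7 and N9. Each end of the chain can take either end of the double bond, and that is the fork.

One way pairs C8 with C7 and S4 with N9: `C[C:8]#[N+:6][S-:4].C/[CH:7]=[N:9]/c1ccc(Cl)cc1>>C[C:8]1=[N:6][S:4][N:9](c2ccc(Cl)cc2)[C@H:7]1C`. The carbon to dipole carbon path: this way round is one of two ways in which these two partners could add; calculation alone does not settle which way such partners take in an experiment. The other way, the carbon to dipole sulfur path, pairs C8 with N9 and S4 with C7: `C[C:8]#[N+:6][S-:4].C/[CH:7]=[N:9]/c1ccc(Cl)cc1>>C[C:8]1=[N:6][S:4][C@H:7](C)[N:9]1c1ccc(Cl)cc1`. Two bonds form on each path, and they are different bonds: C8-C7 and S4-N9 on the one, C8-N9 and S4-C7 on the other. In each product C8-N6 is drawn double and the link between C7 and N9 is drawn single. Each product holds a five-membered ring. On the carbon to dipole carbon side the ring holds the sequence N6, S4, N9; on the carbon to dipole sulfur side it holds N6, S4, C7.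

Three things are open. How far have the new bonds come at each transition state? How high is each barrier? And what sets the two transition states apart?

Take the carbon to dipole carbon path to its transition state. Here the pairs are C8 with C7 and S4 with N9, and the question is how close each pair stands. The optimised structure has 2.04 Å for C8-C7 and 2.72 Å for S4-N9 at the transition state of the carbon to dipole carbon path. How much of each bond is present takes a second measure. By bond order is meant the Wiberg bond order in the IAO basis, at B3LYP-D3(BJ)/def2-SVP. Counted that way, the two forming bonds have made 34% of their change in bond order on average at the transition state of the carbon to dipole carbon path. Which of the two new bonds has come further? C8-C7 is further along than S4-N9 at the transition state of the carbon to dipole carbon path.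

Now the same questions for the carbon to dipole sulfur path, where the pairs are C8 with N9 and S4 with C7. The calculation finds 2.03 Å for C8-N9 and 2.71 Å for S4-C7 at the transition state of the carbon to dipole sulfur path. Measured by the same bond orders, the two forming bonds have made 28% of their change in bond order on average. Is one of these two bonds further along? At the transition state of the carbon to dipole sulfur path, C8-N9 and S4-C7 are about equally far along.

With both saddle points described, the energies come next. How high is the barrier on each path? Energies are given in electronic energy at ωB97M-V/def2-TZVP//B3LYP-D3(BJ)/def2-SVP in the gas phase, unless something else is named, and a barrier is counted from the separated molecules. Set side by side, from the carbon to dipole carbon path to the carbon to dipole sulfur path the barrier in electronic energy above the separated molecules at ωB97M-V/def2-TZVP//B3LYP-D3(BJ)/def2-SVP in the gas phase goes down by 15.9 kcal/mol, from 17.6 kcal/mol to 1.7 kcal/mol. With those two figures in place, the carbon to dipole sulfur path is favoured over the carbon to dipole carbon path, of the paths computed.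

What sets the two transition states apart? Start with how far each one has come. The mean share of their change in bond order that the two forming bonds have made at the transition state of the carbon to dipole sulfur path, 28%, is smaller than that at the transition state of the carbon to dipole carbon path, 34%. Where does that place them on the way from the separated molecules to the ring? The transition state is early in both paths. Next, how evenly do the two forming bonds share the change on each path? The synchronicity at the transition state of the carbon to dipole carbon path, 0.76, is smaller than that at the transition state of the carbon to dipole sulfur path, 0.95. What of the two rings themselves, once closed? The reaction energy in electronic energy between the separate, relaxed molecules of the two sides at ωB97M-V/def2-TZVP//B3LYP-D3(BJ)/def2-SVP in the gas phase on the carbon to dipole carbon path, -32.6 kcal/mol, is higher than that on the carbon to dipole sulfur path, -44.3 kcal/mol. And how does the comparison of barriers read in the energies of the geometry optimisation? The barrier in electronic energy above the separated molecules at B3LYP-D3(BJ)/def2-SVP in the gas phase on the carbon to dipole carbon path, 10.5 kcal/mol, is higher than that on the carbon to dipole sulfur path, -2.4 kcal/mol.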